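In this step, `C=[C:6]1O[CH:4]=[C:2](O)[N:1]1C>>C=[C:6]1O[CH:4]1/[C:2](O)=[N:1]/C`, C6-C4 has to form and N1-C6 has to break. By its class are meant the steps of two public data sets, computed anew, that share its pattern of bonds formed, broken and changed in order between the same elements. The reactant is one neutral molecule with a five-membered ring, made up of N1, C2, C4, C6 and one oxygen atom. That oxygen links C4 and C6, and N1 links C2 and C6, with no bond between C4 and C6 as drawn. The ring's one double bond joins C2 and C4. Each reacting atom carries something of its own: N1 a methyl group, C2 a hydroxyl group, C4 a single hydrogen, and C6 a methylene group on a double bond outside the ring. Nothing enters and nothing leaves: the product has the same atoms as the reactant. N1-C6 breaks, which opens the five-membered ring at nitrogen, and C6-C4 forms across the oxygen. N1-C2 rises to a double bond, and C2-C4 drops to a single bond. The two bonds from the ring oxygen to carbon stand in both structures, and so do the methyl, hydroxyl and methylene groups. At the saddle point the reacting atoms C6, C4, C2 and N1 form a ring of four atoms. New in the product is a three-membered ring of C6, C4 and the oxygen, with the methylene group on C6 and a hydrogen on C4. C4 now bears an open chain: C2 with its hydroxyl group and a double bond to N1, and the methyl group on N1. Geometries from B3LYP-D3(BJ)/def2-SVP; on them electronic energies in the gas phase, barriers from the minimum at the reactant end of the path. From B3LYP/def2-SVP to B3LYP-D3(BJ)/def2-SVP this step's barrier goes from 74.5 kcal/mol to 75.3 kcal/mol: by +0.8 kcal/mol. Its class, 196 steps computed alike, has a median of -0.1 kcal/mol for that change, with eight of ten from -1.3 kcal/mol to +0.7 kcal/mol: this step lies over the upper end of that span. A small median move, -0.1 kcal/mol: what counts on a next step of this class computed alike is the allowance, 1.2 kcal/mol around the barrier at B3LYP/def2-SVP with the median added: it held in eight of ten or more of these steps. This step's own sum, 74.4 kcal/mol, misses its barrier at B3LYP-D3(BJ)/def2-SVP by 0.9 kcal/mol: within the allowance; that allowance is the span's longer side: a step can lie beyond the nearer end of the span and within the allowance; taken as it is, the barrier at B3LYP/def2-SVP misses that at B3LYP-D3(BJ)/def2-SVP by 0.8 kcal/mol; this step is itself among the 196 steps counted.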